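`F[C@H:3]([O:9][CH:2]=[CH2:8])[CH:7]=[CH2:6]`

Six atoms carry every change of this step: C3, O9, C2, C8, C6 and C7, which at the saddle point form a ring of six atoms in a boat shape. The reactant `F[C@H:3]([O:9][CH:2]=[CH2:8])[CH:7]=[CH2:6]` holds them as an open chain. O9 links the fluorine-bearing carbon C3 to the vinyl carbon C2. C2 is doubly bonded to the methylene end C8, and C3 carries a second vinyl group, C7 doubly bonded to the methylene end C6. The two methylene ends stand at the two termini of the chain, and joining them is what closes the ring of reacting atoms.

One bond forms and one breaks. C8-C6 forms between the two methylene ends, and O9-C3 breaks at the fluorinated carbon. The four bonds in between change their order. C2-O9 rises to a double bond and gives the aldehyde group, while C8-C2 drops to a single bond. C3-C7 rises to a double bond and places fluorine on an alkene carbon, while C7-C6 drops to a single bond. The product is `O=CCC/C=C/F`.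

The saddle point and the minima on both sides were optimised at B3LYP-D3(BJ)/def2-SVP in the gas phase; each further level enters as a single point on those structures. Two questions are open. By how much does the barrier differ when another level is applied to the same structures? And how high is the barrier at each level?

A convention comes before any energy: what follows is electronic energy at B3LYP-D3(BJ)/def2-SVP in the gas phase wherever nothing else is named, with each barrier counted from the reactant at its lowest located minimum. The shifts come one level at a time. In electronic energy in the gas phase, the change from B3LYP-D3(BJ)/def2-SVP to B3LYP/6-31G(d)//B3LYP-D3(BJ)/def2-SVP raises the barrier, counted from the reactant at its lowest located minimum, by 1.6 kcal/mol. For the remaining level, in electronic energy in the gas phase, the change from B3LYP-D3(BJ)/def2-SVP to M06-2X/6-31G(d)//B3LYP-D3(BJ)/def2-SVP raises the barrier, counted from the reactant at its lowest located minimum, by 7.4 kcal/mol.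

The barriers themselves stand in the same order: with the saddle point and the minima on both sides kept as optimised at B3LYP-D3(BJ)/def2-SVP, the barrier in electronic energy above the reactant at its lowest located minimum in the gas phase comes to 34.2 kcal/mol at B3LYP-D3(BJ)/def2-SVP, 35.7 kcal/mol at B3LYP/6-31G(d) and 41.5 kcal/mol at M06-2X/6-31G(d).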